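What is the barrier for splitting `CC(=O)c1ccc([C@:7]2(C)[CH2:5][C:3](=O)[O:2]2)cc1` into `CC(=O)c1ccc(C(C)=O)cc1` and `C=C=O`, and how does the quoted number vary with the way it is counted?

The reactant is built on a four-membered ring of three carbons and one oxygen. C7 carries a methyl group and an aryl ring with an acetyl group in the para position, and it is bonded to the ring oxygen O2 and the methylene carbon C5. The carbonyl carbon C3 lies between C5 and O2. The drawn products fix the changes: the C5-C7 bond and the O2-C3 bond break, while C5-C3 and C7-O2 each rise to a double bond.

The forecaster reasoned that opening the ring would repay less than the exchange of two sigma bonds for two pi bonds costs. It argued that the cumulated fragment would be high in energy, and that conjugation of the new carbonyl at C7 with the aryl ring should soften this. It expected the step to run uphill. For the climb, the forecaster pictured a stretching C5-C7 bond with a cation-like centre at C7. The ring oxygen and the aryl ring should support that centre, and the methyl group should help too. The para-acetyl group should weaken this support slightly. The forecaster concluded that so much charge separation would be poorly stabilised, and that this would keep the barrier high.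

The level is ωB97M-V/def2-TZVP//B3LYP-D3(BJ)/def2-SVP in the gas phase and the energies are given in electronic energy, unless something else is named; a barrier is counted from the reactant at its lowest located minimum. For the saddle point the calculation gives a 54.5 kcal/mol barrier in electronic energy above the reactant at its lowest located minimum at ωB97M-V/def2-TZVP//B3LYP-D3(BJ)/def2-SVP in the gas phase. The blind forecast of 40.0 kcal/mol for the barrier in electronic energy above the reactant at its lowest located minimum at ωB97M-V/def2-TZVP//B3LYP-D3(BJ)/def2-SVP in the gas phase came out 14.5 kcal/mol too low. Between the two sides of the step stands a 27.3 kcal/mol reaction energy in electronic energy between the separate, relaxed molecules of the two sides at ωB97M-V/def2-TZVP//B3LYP-D3(BJ)/def2-SVP in the gas phase. The blind forecast of 20.0 kcal/mol for the reaction energy in electronic energy between the separate, relaxed molecules of the two sides at ωB97M-V/def2-TZVP//B3LYP-D3(BJ)/def2-SVP in the gas phase came out 7.3 kcal/mol too low.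

The reactant is one molecule, so the count starts from a minimum of that molecule. Taking the minimum at the reactant end of the path as the start, the calculation returns a 54.5 kcal/mol barrier in electronic energy above the minimum at the reactant end of the path at ωB97M-V/def2-TZVP//B3LYP-D3(BJ)/def2-SVP in the gas phase.

Next comes the method. Keeping the structures of the saddle point and of the minima on both sides as B3LYP-D3(BJ)/def2-SVP gave them, the barrier in electronic energy above the reactant at its lowest located minimum in the gas phase is 47.4 kcal/mol at B3LYP-D3(BJ)/def2-SVP, 48.5 kcal/mol at B3LYP/6-31G(d), 55.9 kcal/mol at M06-2X/6-31G(d), 57.7 kcal/mol at ωB97X-D/def2-SVP and 54.5 kcal/mol at ωB97M-V/def2-TZVP. Taken one by one, in electronic energy in the gas phase, the change from B3LYP-D3(BJ)/def2-SVP to B3LYP/6-31G(d)//B3LYP-D3(BJ)/def2-SVP raises the barrier, counted from the reactant at its lowest located minimum, by 1.1 kcal/mol. Next, in electronic energy in the gas phase, the change from B3LYP-D3(BJ)/def2-SVP to M06-2X/6-31G(d)//B3LYP-D3(BJ)/def2-SVP raises the barrier, counted from the reactant at its lowest located minimum, by 8.5 kcal/mol. Third, in electronic energy in the gas phase, the change from B3LYP-D3(BJ)/def2-SVP to ωB97X-D/def2-SVP//B3LYP-D3(BJ)/def2-SVP raises the barrier, counted from the reactant at its lowest located minimum, by 10.3 kcal/mol.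

The continuum models close the answer. For acetonitrile, going from the gas phase to a conductor-like polarizable continuum model of acetonitrile at B3LYP-D3(BJ)/def2-SVP, in electronic energy, moves the barrier, counted from the reactant at its lowest located minimum, by 0.0 kcal/mol, which counts as about the same, and going from the gas phase to the SMD (solvation model based on density) continuum model of acetonitrile at B3LYP-D3(BJ)/def2-SVP, in electronic energy, moves the barrier, counted from the reactant at its lowest located minimum, by 0.4 kcal/mol, which counts as about the same. For toluene, going from the gas phase to a conductor-like polarizable continuum model of toluene at B3LYP-D3(BJ)/def2-SVP, in electronic energy, moves the barrier, counted from the reactant at its lowest located minimum, by 0.1 kcal/mol, which counts as about the same, and going from the gas phase to the SMD (solvation model based on density) continuum model of toluene at B3LYP-D3(BJ)/def2-SVP, in electronic energy, moves the barrier, counted from the reactant at its lowest located minimum, by 0.5 kcal/mol, which counts as about the same.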